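Start with the groups that sit on the reacting atoms, which you can read straight off the drawing: `O=[C:2]1[CH2:8][C:1](c2ccoc2)=[CH:9][CH2:5][O:6]1>>O=[C:2]=[O:6].c1cc([C:1](=[CH2:8])[CH:9]=[CH2:5])co1`. The step drawn here, read from left to right, is a retro-hetero-Diels-Alder loss of carbon dioxide from a 3,6-dihydro-2-pyranone to a diene.

What do you have on the left? One molecule, `O=[C:2]1[CH2:8][C:1](c2ccoc2)=[CH:9][CH2:5][O:6]1`, with a six-membered ring. C2 is the carbonyl carbon of an ester group built into that ring, and O6 is the ester's ring oxygen. What sits next to that ester group? C8, a methylene carbon, stands on C2, and C5, also a methylene carbon, stands on O6. The ring's carbon-carbon double bond joins C1 and C9. C1 carries a furan ring, bonded through a ring carbon that has no bond to the furan oxygen, and C9 carries one hydrogen.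

What do you have on the right? Two molecules: carbon dioxide, `O=[C:2]=[O:6]`, which holds C2, O6 and the carbonyl oxygen, and the diene `C=CC(=C)c1ccoc1`.

Which bonds are gone? C8-C2 breaks, and C5-O6 breaks. Which are new? The right side joins no pair of atoms that stood apart on the left. Between atoms that stay bonded, C8-C1 rises to a double bond, C9-C5 rises to a double bond, O6-C2 rises to a double bond, and C1-C9 drops to a single bond. In the diene, C1 is an internal carbon bearing the furan ring, and C8 and C5 are its two methylene ends.

For both reaction energies the reactant side's energy is taken off the product side's: a difference between the separate, relaxed molecules of the two sides; geometries, harmonic frequencies and energies are all computed at B3LYP-D3(BJ)/def2-SVP in the gas phase; throughout this class one molecule becomes two; free energies are for ideal gases at 298.15 K, each species at 1 atm. The correction of this step is -13.8 kcal/mol: its reaction energy is 5.2 kcal/mol in electronic energy and -8.6 kcal/mol in free energy. -11.2 kcal/mol is the entropy term by itself: splitting one molecule into two trades vibration for translation and rotation; zero-point energy and thermal enthalpy make up the other -2.6 kcal/mol of the correction. Over all 8,144 computed steps in which one molecule becomes two, whatever their class, none larger than 24 non-hydrogen atoms, -15.1 kcal/mol is the median correction, and from -17.1 kcal/mol to -13.3 kcal/mol lie four in five; a step of an unknown class can go by this: take 15.1 kcal/mol off its electronic reaction energy, give or take 2.0 kcal/mol. That margin comes from the steps counted, most of which lose a small molecule, and does not hold for every class: many steps that split a molecule take off about 18 kcal/mol. For the 492 steps counted in this class alone the correction has a median of -14.5 kcal/mol and spans -15.2 kcal/mol to -13.7 kcal/mol in four cases of five; this step lies inside that range. The class's rule gives a further step's reaction energy in free energy as its electronic reaction energy less 14.5 kcal/mol, give or take 0.8 kcal/mol, as far as that range reaches from the median; the margins told here describe the correction's spread, not the reaction energy's accuracy. Worked on this step, the rule by the count of molecules gives -9.9 kcal/mol; computed: -8.6 kcal/mol; 1.3 kcal/mol apart, inside the count's margin of 2.0 kcal/mol. With the class known, 5.2 kcal/mol less 14.5 kcal/mol comes to -9.3 kcal/mol, which leaves 0.7 kcal/mol to the computed -8.6 kcal/mol, inside the class's margin of 0.8 kcal/mol; here the class's rule comes nearer.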